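`O=[C:6]1[CH2:2][C@:1](c2ccccc2)(c2ccccc2F)[O:3]1>>O=[C:6]=[O:3].Fc1ccccc1[C:1](c1ccccc1)=[CH2:2]`
`O=[C:6]1[CH2:2][C@@:1](c2ccccc2)(c2ccc(Cl)cc2)[O:3]1>>O=[C:6]=[O:3].Clc1ccc([C:1](c2ccccc2)=[CH2:2])cc1`

Read from left to right, both reactions drawn here are of one class: each is a loss of carbon dioxide from a beta-lactone ([2+2] cycloreversion to an alkene).

What stays the same in both: the reactant is a four-membered lactone ring made of C1, C2, C6 and O3. C6 is the carbonyl carbon, bonded to its exocyclic oxygen, to the ring oxygen O3 and to C2. C2 is a methylene carbon between C6 and C1. C1 closes the ring through its bond to O3 and carries two aryl groups, one of them a plain phenyl in both reactions. With four different groups on it, C1 is a stereocentre as drawn.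

The bond changes are told once for the two reactions. C2-C6 breaks and C1-O3 breaks: these are the two ring bonds that share no atom, and the drawing shows no bond forming between atoms that were apart. C2-C1 rises to a double bond. O3-C6 rises to a double bond, and C6 ends up with two double bonds to oxygen.

The group that differs is the second aryl group on C1. In the 2-fluorophenyl member, fluorine stands on the ring carbon next to the one attached to C1. In the 4-chlorophenyl member, chlorine stands on the ring carbon opposite that attachment point. The aryl group sits directly on C1, an atom that loses a bond; each halogen stands out on the aryl ring, on no reacting atom.

The products are carbon dioxide, from C6, O3 and the carbonyl oxygen, and an alkene with a methylene end at C2. Its C1 carries phenyl and the 2-fluorophenyl group in one member, phenyl and the 4-chlorophenyl group in the other.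

All barriers here are electronic energies from one level, B3LYP-D3(BJ)/def2-SVP; which barrier is the lower is said only for gaps over 1.0 kcal/mol; no structure is optimised anew in the solvent model: the geometries are the gas-phase ones; the two barriers have one kind of zero: the reactant at its lowest located minimum. In the gas phase the calculation gives 29.7 kcal/mol for the 2-fluorophenyl member and 27.0 kcal/mol for the 4-chlorophenyl member: the 4-chlorophenyl member has the lower one, by 2.7 kcal/mol. The barriers in a conductor-like polarizable continuum model of acetonitrile are 22.5 kcal/mol for the 2-fluorophenyl member and 20.2 kcal/mol for the 4-chlorophenyl member; the gap is 2.3 kcal/mol, and the lower barrier is the 4-chlorophenyl member's. The change from the gas phase to the conductor-like model of acetonitrile moves the 2-fluorophenyl member's barrier by -7.2 kcal/mol and the 4-chlorophenyl member's by -6.8 kcal/mol; with its sign, as the 4-chlorophenyl member's barrier less the 2-fluorophenyl member's, the gap reads -2.7 kcal/mol and then -2.3 kcal/mol: a move of 0.4 kcal/mol. With 196 pairs of 106 reactions of this class counted, the same change of medium moves a barrier by 4.3 kcal/mol in the median and a pair's gap by 1.4 kcal/mol, sizes without sign; eight of ten gaps move by 3.1 kcal/mol or less; of the 151 pairs whose gap is called in the gas phase, the order is kept in the conductor-like model of acetonitrile by 140, turned round by none and too close to call for 11; this pair is one of those counted. Turning to a further pair of the class, carry the gap over from the gas phase to the conductor-like model of acetonitrile unchanged and allow 3.1 kcal/mol, which covers eight cases of ten; against a gap's 1.4 kcal/mol, a barrier's own median move is 4.3 kcal/mol: twice as much or more; how true the continuum model is lies outside these numbers. Here the gap moves by 0.4 kcal/mol and so lies within the 3.1 kcal/mol that eight of ten keep; the 4-chlorophenyl member has the lower barrier in the gas phase and in the conductor-like model of acetonitrile alike: the order holds.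

How often such an estimate holds was counted on some computed cases of the class; for further cases it may hold less often.

With the geometries unchanged, a better level, ωB97M-V/def2-TZVP, gives gas-phase barriers of 36.8 kcal/mol for the 2-fluorophenyl member and 34.6 kcal/mol for the 4-chlorophenyl member.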